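Student: In the drawing below, which carbon atom of the cumulated chain on the charged nitrogen is most negative at the transition state, of the three places along the path?

`C=[C:9]=[N+:4]([C-:6]=C)[CH2:5]N>>C=[C:9]([N:4]=[C:6]=C)[CH2:5]N`

Tutor: As drawn, the reactant has a positively charged nitrogen that is double-bonded to a cumulated two-carbon chain, single-bonded to a carbanionic vinyl carbon, and single-bonded to an aminomethyl group. In the product that aminomethyl group sits on carbon. C5-N4 breaks and C5-C9 forms.

In e, and in the order reactant end of the path, transition state, product end, the labelled atoms bear these IAO charges, at B3LYP-D3(BJ)/def2-SVP: C6 -0.15, 0.03, 0.20; N4 0.01, -0.07, -0.22; C5 -0.03, -0.07, -0.14; C9 -0.03, -0.15, 0.09.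

C9 is the inner carbon of the cumulated chain, the one double-bonded to the nitrogen and to the terminal methylene group, and of the three places it is at the transition state that C9 is most negative: by 0.12 e against the reactant end of the path, by 0.24 e against the product end. C6 is the vinyl carbon drawn with the formal negative charge, a direct neighbour of the nitrogen, and on the way to the transition state C6 has become more positive by 0.18 e: the largest such shift among the labelled atoms.

Bond by bond, the Wiberg order (IAO basis, at B3LYP-D3(BJ)/def2-SVP) at the reactant end of the path, the transition state, the product end: C5-C9 0.01, 0.13, 0.98; C5-N4 0.84, 0.16, 0.02; N4-C6 1.29, 1.87, 2.00; C9-N4 1.43, 1.38, 1.05.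

C5 is the methylene carbon of the aminomethyl group, which leaves the nitrogen and arrives at the neighbouring carbon; for its two bonds, at the transition state C5-N4, which breaks, has gone through 82% of its change in bond order, the most among the bonds that form or break, and C5-C9, which forms, through 13%, the least. Over the bonds that form or break (C5-C9 and C5-N4), and not over those that only change their order, the synchronicity at the transition state comes to 0.27; at 1 all of them would have gone through the same share of their change in bond order.

Reactant end of the path, transition state, product end: in that order, the sum of the Wiberg orders of the changing bonds that end at one atom: C9 (C5-C9 and C9-N4): 1.44, 1.51, 2.03, the transition state's neither the lowest nor the highest of the three by as much as 0.10. Of every 100 labelled atoms, in the steps computed for this set as this one was, that have two or more changing bonds and are more negative at the transition state than at either end of the path, the sum of these bonds' orders is lowest at the transition state, by 0.10 or more against both ends, in 95, neither lowest nor highest by that much in 5, and highest in 0; C9 is one of the 5 in which it is neither.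

For this migration of the aminomethyl group from nitrogen to carbon, the calculation gives a barrier of 26.7 kcal/mol in electronic energy above the minimum at the reactant end of the path at ωB97M-V/def2-TZVP//B3LYP-D3(BJ)/def2-SVP in the gas phase.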